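`COC(=O)C[NH2+:5][BH3-:8].C[C:1](C(F)(F)F)=[O:4]>>COC(=O)C[NH:5][BH2:8].C[C@@H:1](C(F)(F)F)[OH:4]`

`C1CC([NH2+:5][BH3-:8])C1.C[C:1](C(F)(F)F)=[O:4]>>C1CC([NH:5][BH2:8])C1.C[C@H:1](C(F)(F)F)[OH:4]`

The two reactions shown share their class: either one, taken from left to right as drawn, is a transfer of two hydrogens from an amine borane to a carbonyl group.

Both reactions use the same ketone, and the reacting atoms carry the same labels in each. On the left-hand side stand two molecules: the ketone, with C1 double-bonded to O4 and bearing a methyl and a trifluoromethyl group, and an amine borane, with N5 bonded to B8, H5 on N5 and H8 on B8. N5 carries a formal positive charge there and B8 a formal negative one. On the right-hand side stand two molecules again: an alcohol and a neutral boron-nitrogen compound that still has N5 bonded to B8. Two new bonds appear, H5-O4 and H8-C1, and two are gone, H5-N5 and B8-H8. C1-O4 drops to a single bond. The one group that changes sits on N5 on both sides, directly on an atom whose bonds change. In the (methoxycarbonyl)methyl member it is a methylene carbon on N5, with the ester group attached to that carbon. In the cyclobutyl member it is a four-membered carbon ring, joined to N5 through one ring carbon. On the right-hand side the group stands in the boron-nitrogen compound, in a different molecule from C1 and O4.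

Either member's reaction energy is a difference between the separate, relaxed molecules of the two sides: right-hand side less left-hand side; lower means more negative or less positive, and a lower member is named only where the two differ by more than 1.0 kcal/mol; reactants and products keep their gas-phase structures, and the solvent model is applied to these in a single-point calculation; the level B3LYP-D3(BJ)/def2-SVP and electronic energy are common to the four reaction energies.

Taken in the gas phase, the reaction energy is -25.3 kcal/mol in the (methoxycarbonyl)methyl member's case and -26.4 kcal/mol in the cyclobutyl member's: the cyclobutyl member is lower in reaction energy by 1.1 kcal/mol.

In a conductor-like polarizable continuum model of acetonitrile the reaction energy of the (methoxycarbonyl)methyl member is -17.4 kcal/mol and that of the cyclobutyl member -17.9 kcal/mol: too close to call, the difference being 0.5 kcal/mol.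

Run the cyclobutyl member's reaction forwards and the (methoxycarbonyl)methyl member's backwards, on paper: the energy of that exchange is the cyclobutyl member's reaction energy less the (methoxycarbonyl)methyl member's.

The shifts from the gas phase to the conductor-like model of acetonitrile are +7.9 kcal/mol (the (methoxycarbonyl)methyl member) and +8.5 kcal/mol (the cyclobutyl member); that takes the difference from -1.1 kcal/mol to -0.5 kcal/mol: a change of 0.6 kcal/mol.

For 271 pairs from 249 reactions of the class, the median sizes are 10.4 kcal/mol for the shift of a reaction energy and 0.6 kcal/mol for the change of a difference; in eight pairs out of ten the change stays at 1.3 kcal/mol or less; ranking is possible in the gas phase for 198 pairs: in the conductor-like model of acetonitrile the ranking comes out the same in 183, opposite in 1, too close to call in 14; that count includes this pair.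

Looking ahead to the next pair of this class, take the difference as it stands in the gas phase and use that value in the conductor-like model of acetonitrile: eight pairs out of ten stay within 1.3 kcal/mol; of the 198 ranked pairs the ranking survives in 183; the 0.6 kcal/mol of a difference compares with 10.4 kcal/mol for a reaction energy on its own: at least double; the accuracy of the continuum model is not what these counts test.

This pair: a change of 0.6 kcal/mol in the difference, within the 1.3 kcal/mol that covers eight pairs in ten; in the gas phase the lower reaction energy belongs to the cyclobutyl member; in the conductor-like model of acetonitrile the call is too close.

How often such an estimate holds was counted on some computed cases of the class; for further cases it may hold less often.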